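Question: for the step `CC(C)(C)Oc1cc[c:3](-[c:7]2[n:6][o:9][c:1](=O)[o:4]2)s1>>CC(C)(C)Oc1cc[c:3]([N:6]=[C:7]=[O:4])s1.O=[C:1]=[O:9]`, how high is the barrier, how long are the changing bonds at the transition state, and where on the path does that transition state lie?

The forecaster could see the structures, the bonds that change, the level and the medium, and it saw no number from the calculation. The step drawn here, read from left to right, is a loss of carbon dioxide from a dioxazolone to an isocyanate (the Lossen type).

The reactant holds a five-membered dioxazolone ring joined to a thiophene ring. The dioxazolone ring runs through C7, N6, O9, C1 and O4, and C1 also bears a carbonyl oxygen. C7 is joined to C3 of the thiophene ring. C3 and the carbon bearing the tert-butoxy group are both bonded to the ring sulfur. As drawn, C3-N6 forms, while C3-C7, N6-O9 and C1-O4 break. C1 leaves with O9 as carbon dioxide, and C7 keeps N6 and O4 as the central carbon of the isocyanate.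

The forecaster reasoned that the weak bond N6-O9 would trigger the process. It expected C1-O4 to be stretched but not yet severed at the transition state, since it judged that bond stronger and more polarized. It expected C3 to have swung part of the way toward N6, with that distance still clearly longer than a formed bond. The forecaster argued that a thiophene ring bound through C3 should migrate readily. The forecaster reasoned that the tert-butoxy group should push further electron density into C3. That should lower the barrier relative to a plain aryl case. The forecaster judged that the entropy gained by releasing carbon dioxide should help only modestly at a tight transition state. The forecaster pictured one bond largely broken and the others part formed or part broken, and it concluded that the transition state should sit in the middle of the path.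

Now the calculation, beginning with the geometry. The migrating carbon approaches nitrogen, with C3-N6 at 2.09 Å at the transition state. The forecast of 2.10 Å for C3-N6 turned out 0.01 Å too long, which counts as a hit. The finished bond appears as C3-N6 at 1.37 Å at the product end of the path. In the ring, the optimised structures give C1-O4 at 1.38 Å at the reactant end of the path and C1-O4 at 1.93 Å at the transition state. The forecast of 1.75 Å for C1-O4 turned out 0.18 Å too short. The neighbouring ring bond runs from N6-O9 at 1.41 Å at the reactant end of the path to N6-O9 at 1.98 Å at the transition state. The bond to the thiophene ring runs from C3-C7 at 1.44 Å at the reactant end of the path to C3-C7 at 1.49 Å at the transition state.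

How far the bonds have come is the next question, and here charges are IAO charges and bond orders are Wiberg bond orders in the IAO basis, at B3LYP-D3(BJ)/def2-SVP. The ring shows N6-O9 with a bond order of 0.33 at the transition state and C1-O4 with a bond order of 0.32. Around the migrating carbon stand C3-N6 with a bond order of 0.24 and C3-C7 with a bond order of 0.92. Two neighbouring bonds carry C7-O4 with a bond order of 1.41 and O9-C1 with a bond order of 1.61. O9 has a charge of -0.21 e on O9 at the reactant end of the path against a charge of -0.34 e on O9 at the transition state. O4 has a charge of -0.30 e on O4 at the reactant end of the path against a charge of -0.44 e on O4 at the transition state.

N6-O9 has made 67% of its change in bond order, and C1-O4 has made 67% of its change in bond order. C3-N6 has made 20% of its change in bond order, and C3-C7 has made 17% of its change in bond order. Along the path C1-O4 and N6-O9 change together. Along the path C3-N6 lags behind N6-O9. The four forming and breaking bonds have made 43% of their change in bond order on average at the transition state. Along the path the bonds change in one stage. On the place of the saddle point along the path, the blind forecast that the transition state would be central holds: the transition state is central.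

For the energies, here the level is ωB97M-V/def2-TZVP//B3LYP-D3(BJ)/def2-SVP in the gas phase, energies are told in free energy (low modes after Grimme, 1 atm) and a barrier is measured from the minimum at the reactant end of the path, save where something else is named. The step as a whole comes with a -42.5 kcal/mol reaction energy at ωB97M-V/def2-TZVP//B3LYP-D3(BJ)/def2-SVP in the gas phase, in free energy (low modes after Grimme, 1 atm), between the minima at the two ends of the path. The climb to the transition state comes out as a barrier of 39.8 kcal/mol at ωB97M-V/def2-TZVP//B3LYP-D3(BJ)/def2-SVP in the gas phase, in free energy (low modes after Grimme, 1 atm), above the minimum at the reactant end of the path. The blind forecast of 30.0 kcal/mol for the barrier in free energy (low modes after Grimme, 1 atm) above the minimum at the reactant end of the path at ωB97M-V/def2-TZVP//B3LYP-D3(BJ)/def2-SVP in the gas phase turned out 9.8 kcal/mol too low.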